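I start with the ring of reacting atoms at the saddle point, and I read its members off the step itself: `C[N:9]=[N+:3]=[N-:7].C[C:1](C)=[CH:4]Oc1ccccc1>>C[N:9]1[N:3]=[N:7][C:1](C)(C)[C@H:4]1Oc1ccccc1`. Five atoms make that ring: N9, N3 and N7 from the chain of three nitrogens, C1 and C4 from the carbon-carbon double bond. The step drawn here, read from left to right, is a 1,3-dipolar cycloaddition of an azide to an alkene.

Now I read the ends. N9 carries the methyl group. C4 carries the phenoxy group and one hydrogen. C1 carries two methyl groups. In the product N9 is bonded to C4 and N7 is bonded to C1. So N9-C4 forms and N7-C1 forms, two new bonds that close the product's ring. C4-C1 drops to a single bond. N9-N3 drops to a single bond.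

I have the structures, and now I need the energies. The saddle point and the minima on both sides were optimised at B3LYP-D3(BJ)/def2-SVP in the gas phase. Every other level here is a single point on those geometries. What does going to each of those levels do to the barrier? How high is the barrier at each one? What reaction energy stands at each one? What follows is electronic energy at B3LYP-D3(BJ)/def2-SVP in the gas phase, with each barrier counted from the separated molecules, wherever nothing else is named.

I take the shifts one at a time, and I begin with the level on the same basis set. In electronic energy in the gas phase, the change from B3LYP-D3(BJ)/def2-SVP to B3LYP/def2-SVP//B3LYP-D3(BJ)/def2-SVP raises the barrier, counted from the separated molecules, by 8.7 kcal/mol. Next I change the basis set alone. In electronic energy in the gas phase, the change from B3LYP-D3(BJ)/def2-SVP to B3LYP-D3(BJ)/def2-TZVP//B3LYP-D3(BJ)/def2-SVP raises the barrier, counted from the separated molecules, by 4.5 kcal/mol. Then I move to a different functional and take its two basis sets in turn. In electronic energy in the gas phase, the change from B3LYP-D3(BJ)/def2-SVP to M06-2X/6-31G(d)//B3LYP-D3(BJ)/def2-SVP raises the barrier, counted from the separated molecules, by 4.1 kcal/mol. Now its second basis set. In electronic energy in the gas phase, the change from B3LYP-D3(BJ)/def2-SVP to M06-2X/6-311+G(d,p)//B3LYP-D3(BJ)/def2-SVP raises the barrier, counted from the separated molecules, by 5.4 kcal/mol.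

Now the barriers themselves, in the same order of levels. The calculation starts from a barrier that comes to 14.1 kcal/mol in electronic energy above the separated molecules at B3LYP-D3(BJ)/def2-SVP in the gas phase. Next stands a barrier that comes to 22.8 kcal/mol in electronic energy above the separated molecules at B3LYP/def2-SVP//B3LYP-D3(BJ)/def2-SVP in the gas phase. I write down a barrier that comes to 18.6 kcal/mol in electronic energy above the separated molecules at B3LYP-D3(BJ)/def2-TZVP//B3LYP-D3(BJ)/def2-SVP in the gas phase. Then comes a barrier that comes to 18.2 kcal/mol in electronic energy above the separated molecules at M06-2X/6-31G(d)//B3LYP-D3(BJ)/def2-SVP in the gas phase. That leaves a barrier that comes to 19.5 kcal/mol in electronic energy above the separated molecules at M06-2X/6-311+G(d,p)//B3LYP-D3(BJ)/def2-SVP in the gas phase.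

I carry the same order over to the two ends of the step. I begin with a reaction energy of -31.1 kcal/mol in electronic energy between the separate, relaxed molecules of the two sides at B3LYP-D3(BJ)/def2-SVP in the gas phase. Next I write a reaction energy of -22.4 kcal/mol in electronic energy between the separate, relaxed molecules of the two sides at B3LYP/def2-SVP//B3LYP-D3(BJ)/def2-SVP in the gas phase. Then I have a reaction energy of -24.3 kcal/mol in electronic energy between the separate, relaxed molecules of the two sides at B3LYP-D3(BJ)/def2-TZVP//B3LYP-D3(BJ)/def2-SVP in the gas phase. I note a reaction energy of -38.9 kcal/mol in electronic energy between the separate, relaxed molecules of the two sides at M06-2X/6-31G(d)//B3LYP-D3(BJ)/def2-SVP in the gas phase. I close on a reaction energy of -36.1 kcal/mol in electronic energy between the separate, relaxed molecules of the two sides at M06-2X/6-311+G(d,p)//B3LYP-D3(BJ)/def2-SVP in the gas phase.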